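On seeing `CN(C)/[CH:7]=[CH:1]/[O:2][CH2:3]/[CH:9]=[CH:4]\C`, the forecaster thought of a single bond shift around six atoms, with O2, C1 and C7 on one side and C3, C9 and C4 on the other. The drawn structures say what has to happen on the way to `CN(C)[C@H:7]([C@H:4](C)[CH:9]=[CH2:3])[CH:1]=[O:2]`. C7-C4 forms and O2-C3 breaks. C1-O2 rises to a double bond, C3-C9 rises to a double bond, C7-C1 drops to a single bond and C9-C4 drops to a single bond. C7 carries the dimethylamino group and C4 carries a methyl group.

The forecaster reasoned that the amino group would make C7 a nucleophilic terminus (a mistake, as its π donation goes to the far carbon, C1), so that the new carbon-carbon bond should be assisted and the barrier should come out below that of an unsubstituted parent. The methyl group on C4 was expected to change the barrier only slightly. The forecaster argued that the gas phase would offer no extra stabilisation to a polarised transition state, so the lowering should stay moderate. For the geometry the forecaster pictured two long partial bonds. It reasoned that the supposedly nucleophilic C7 would bring the carbon-carbon contact in sooner, so this distance should be somewhat short for its kind, while the carbon-oxygen bond should be stretched only a little. With both bonds expected to stand near the middle of their change, the forecaster concluded that the transition state would lie midway along the path.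

In the optimised saddle point the reacting atoms form a ring of six atoms in a chair shape, and the structure has a single imaginary frequency of 314i cm-1. The forming bond comes into view with a C7-C4 distance of 2.47 Å at the transition state, to be set beside a C7-C4 distance of 1.56 Å at the product end of the path. The blind forecast of 2.15 Å for C7-C4 at the transition state was 0.32 Å too short. The bond that is given up starts with an O2-C3 distance of 1.44 Å at the reactant end of the path and reaches an O2-C3 distance of 2.07 Å at the transition state. On this second distance, the forecast of 1.95 Å for O2-C3 was 0.12 Å too short, which counts as a hit.

How far the two bonds have come is a matter of bond orders; by bond order is meant the Wiberg bond order in the IAO basis, by charge the IAO charge, at B3LYP-D3(BJ)/def2-SVP. The saddle point shows a bond order of 0.24 for C7-C4 at the transition state and a bond order of 0.34 for O2-C3. In terms of progress, C7-C4 has made 25% of its change in bond order, and O2-C3 has made 63% of its change in bond order. Against the guess that both bonds would stand near the middle of their change, C7-C4 falls short of the middle and O2-C3 lies beyond it. Over both bonds, the two forming and breaking bonds have made 44% of their change in bond order on average. As to where the saddle point lies on the path, the blind forecast that the transition state would be central holds: this is a central transition state.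

The height of the saddle point remains. For the energies, the level is ωB97M-V/def2-TZVP//B3LYP-D3(BJ)/def2-SVP in the gas phase and the energies are given in free energy (low modes after Grimme, 1 atm), unless something else is named; a barrier is counted from the minimum at the reactant end of the path. The product side is reached with a reaction energy of -15.1 kcal/mol in free energy (low modes after Grimme, 1 atm) between the minima at the two ends of the path at ωB97M-V/def2-TZVP//B3LYP-D3(BJ)/def2-SVP in the gas phase. The climb from the allyl vinyl ether is found as a barrier in free energy (low modes after Grimme, 1 atm) above the minimum at the reactant end of the path at ωB97M-V/def2-TZVP//B3LYP-D3(BJ)/def2-SVP in the gas phase that comes to 29.0 kcal/mol. The blind forecast of 27.0 kcal/mol for the barrier in free energy (low modes after Grimme, 1 atm) above the minimum at the reactant end of the path at ωB97M-V/def2-TZVP//B3LYP-D3(BJ)/def2-SVP in the gas phase was 2.0 kcal/mol too low, which counts as a hit.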